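Look at the groups on the reacting atoms in `CCOC(=O)C[C:5]#[CH:9].C[BH:7]C>>CCOC(=O)C[C:5](=[CH2:9])[B:7](C)C`. The step drawn here, read from left to right, is a hydroboration of an alkyne by a free monomeric borane, boron and hydrogen adding to one side over four centres. What do you have on the left? One molecule is the ethyl ester of a terminal alkyne: C9 is the end of the triple bond and carries one hydrogen, while its neighbour C5 carries a methylene group, and that methylene group is joined to the carbonyl carbon of the ester. The other molecule is dimethylborane: B7 bears two methyl groups and the hydrogen H7. And on the right? You find one molecule, an alkene with boron on it and the ethyl ester group at the end of its chain. Which bonds are new? C5-B7 forms, and C9-H7 forms. Which bond is gone? B7-H7 breaks, as H7 passes from B7 to C9. C5-C9, a triple bond on the left, is a double bond on the right. What sits at each reacting atom now? C9 is a methylene end with two hydrogens, the former H7 and the one it had from the start. C5 is bonded to C9, to B7 and to the methylene group. B7 is bonded to three carbons: C5 and the two methyl carbons.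

Electronic energies in the gas phase are used throughout; reaction energies are differences between the separate, relaxed molecules of the two sides; one set of geometries, optimised at B3LYP-D3(BJ)/def2-SVP, serves both levels. This step's reaction energy is -50.3 kcal/mol at B3LYP/def2-SVP and -57.4 kcal/mol at B3LYP-D3(BJ)/def2-SVP: a shift of -7.1 kcal/mol. Over 104 counted steps of this class, the same change of level shifts the reaction energy by -5.3 kcal/mol in the median, by -8.0 kcal/mol to -4.2 kcal/mol in eight of ten; this step is among those counted and lies inside that span. For a further step of this class, take 5.3 kcal/mol off the value at B3LYP/def2-SVP, and the result estimates its reaction energy at B3LYP-D3(BJ)/def2-SVP; the margin is 2.7 kcal/mol, that span's farthest reach from its median; the margin tells how well the one level can stand in for the other in this class, not how accurate either is. For this step the rule yields -50.3 kcal/mol less 5.3 kcal/mol, that is -55.6 kcal/mol; at B3LYP-D3(BJ)/def2-SVP the calculation gives -57.4 kcal/mol; the difference, 1.8 kcal/mol, is inside the margin.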